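Four bonds have to change in `COc1cccc[n:8]1.C[C:2](=[O:7])[O:1][OH:5]>>COc1cccc[n+:8]1[O-:5].C[C:2]([OH:7])=[O:1]`: N8-O5 and H5-O7 form, O5-H5 and O5-O1 break. The step drawn here, read from left to right, is an oxidation of a pyridine at nitrogen to its N-oxide by a peracid.

What do the drawn structures say about the atoms involved? O5 stands in three of these four bonds: it starts between O1 and H5 and ends bonded to N8 alone, with a formal positive charge on N8 and a formal negative charge on O5. H5 passes from O5 to O7, the carbonyl oxygen of the peracid. At C2, O1-C2 rises to a double bond and C2-O7 drops to a single bond. The methoxy group on the carbon next to N8 is drawn alike on both sides.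

Where does the energy come from? The saddle point and the minima on both sides were optimised at B3LYP-D3(BJ)/def2-SVP, and every other level here is a single point on those geometries. Two questions stay open. How high does the saddle point stand at each level? And by how much do the levels differ on that barrier?

Take the height. The level is B3LYP-D3(BJ)/def2-SVP in the gas phase and the energies are given in electronic energy, unless something else is named; a barrier is counted from the separated molecules. The optimised saddle point carries a barrier in electronic energy above the separated molecules at B3LYP-D3(BJ)/def2-SVP in the gas phase that comes to 13.5 kcal/mol. The single point with the first of the other two levels yields a barrier in electronic energy above the separated molecules at M06-2X/6-311+G(d,p)//B3LYP-D3(BJ)/def2-SVP in the gas phase that comes to 26.6 kcal/mol. The single point with the second yields a barrier in electronic energy above the separated molecules at ωB97X-D/6-311+G(d,p)//B3LYP-D3(BJ)/def2-SVP in the gas phase that comes to 22.1 kcal/mol.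

What separates the two sides of the step? The optimised structures give a reaction energy of -16.3 kcal/mol in electronic energy between the separate, relaxed molecules of the two sides at B3LYP-D3(BJ)/def2-SVP in the gas phase. The first single point gives a reaction energy of -15.4 kcal/mol in electronic energy between the separate, relaxed molecules of the two sides at M06-2X/6-311+G(d,p)//B3LYP-D3(BJ)/def2-SVP in the gas phase. The second gives a reaction energy of -16.7 kcal/mol in electronic energy between the separate, relaxed molecules of the two sides at ωB97X-D/6-311+G(d,p)//B3LYP-D3(BJ)/def2-SVP in the gas phase.

One question remains: how far does each single-point barrier stand from the barrier at the level of the geometries? In the same order, going from B3LYP-D3(BJ)/def2-SVP to M06-2X/6-311+G(d,p)//B3LYP-D3(BJ)/def2-SVP, in electronic energy in the gas phase, raises the barrier, counted from the separated molecules, by 13.1 kcal/mol. For the other level, going from B3LYP-D3(BJ)/def2-SVP to ωB97X-D/6-311+G(d,p)//B3LYP-D3(BJ)/def2-SVP, in electronic energy in the gas phase, raises the barrier, counted from the separated molecules, by 8.6 kcal/mol.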